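What can be read off the drawing before any number is known? In `C[O:9][CH:6](O)[C:3](C)(C)[C:7]#N` the carbon C6 carries a hydroxyl group, a hydrogen and the methoxy oxygen O9. Its neighbour C3 carries two methyl groups and the cyano carbon C7. The products are the enol `C[C:3](C)=[CH:6]O` and `C[O:9][C:7]#N`. The methoxy oxygen must therefore leave one carbon and arrive at another. O9-C7 forms, C6-O9 breaks, and C3-C7 breaks. C3-C6 rises to a double bond. The reacting atoms C6, C3, C7 and O9 form a ring of four atoms at the transition state.

What would one expect from that alone? The forecaster reasoned that a transfer through four centres is electronically disfavoured and should cost a high barrier. It reasoned that the lone pair of the hydroxyl group could support C6 as the methoxy group departs, so that this departure should be easy. The forecaster thought that O9 would find a ready partner in the cyano carbon. The forecaster argued that a centre with two methyl groups would carry negative or radical character poorly (a mistake in the case of a radical, which methyl groups stabilise), so the scission at C3 should come in a separate second phase. It expected the methoxy transfer to run first and the transition state to be late. The forecaster judged that the nitrile would accept poorly, and its estimate of the barrier should be seen against that.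

A sceptic needs conventions before numbers. For what follows, energies are given in electronic energy at B3LYP-D3(BJ)/def2-SVP in the gas phase, unless something else is named, and a barrier is counted from the minimum at the reactant end of the path. Also, by bond order is meant the Wiberg bond order in the IAO basis.

Where do the three bonds stand on the reactant side of the summit, and what has been paid there? The calculation finds that at 26% of the stretch of the path in which the bonds change the electronic energy at B3LYP-D3(BJ)/def2-SVP in the gas phase is 55.7 kcal/mol above the minimum at the reactant end of the path, with O9-C7 at 1.81 Å (bond order 0.29), C3-C7 at 1.51 Å (0.94), C6-O9 at 1.74 Å (0.66).

Where is the summit itself? On this path the transition state lies at 47% of the stretch of the path in which the bonds change. As to its position, the blind forecast that the transition state would be late does not hold: judged by how far the bond changes have come, the transition state is central.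

How high is it? The climb comes out as a barrier of 68.1 kcal/mol in electronic energy above the minimum at the reactant end of the path at B3LYP-D3(BJ)/def2-SVP in the gas phase. A second functional on the same geometry yields a barrier of 75.0 kcal/mol in electronic energy above the minimum at the reactant end of the path at ωB97M-V/def2-TZVP//B3LYP-D3(BJ)/def2-SVP in the gas phase. On the height, the blind forecast of 52.0 kcal/mol for the barrier in electronic energy above the minimum at the reactant end of the path at B3LYP-D3(BJ)/def2-SVP in the gas phase was 16.1 kcal/mol too low.

What remains of the carbon-carbon bond beyond the summit, and how complete is the new bond to oxygen? On the product side, at 76% of the stretch of the path in which the bonds change the electronic energy at B3LYP-D3(BJ)/def2-SVP in the gas phase is 59.4 kcal/mol above the minimum at the reactant end of the path, with O9-C7 at 1.36 Å (bond order 1.01), C3-C7 at 1.92 Å (0.38), C6-O9 at 2.31 Å (0.06).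

Do the bonds change one after the other? Two markers speak to that: O9-C7 is half changed at 43% of the stretch of the path in which the bonds change, and C3-C7 is half changed at 69% of that stretch. The blind forecast that O9-C7 would change before C3-C7 along the path holds: along the path C3-C7 lags behind O9-C7. For the bond that the methoxy group gives up, along the path C6-O9 changes before C3-C7.

Does that sequence split the path into separate phases? Concerning the shape of the profile, the blind forecast that the path would run in two stages does not hold: the path has a single stage.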